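What sits on the reacting atoms? The drawn reaction shows them: `C(c1cccs1)(/C=C/c1ccc(cc1)NC([C:7](=[CH2:8])Br)=O)=O.C[CH:1]C>>C[CH:1]([CH2:8][C:7](Br)C(Nc1ccc(cc1)/C=C/C(=O)c1cccs1)=O)C`. C7 carries a bromine and the amide carbonyl, C8 is a bare methylene, and C1, the radical carbon of the isopropyl radical, carries two methyl groups. The amide nitrogen bears a benzene ring, and the far side of that ring carries a side chain with a ketone on a thiophene ring. What has to change? One new bond, C8-C1, forms, and C8-C7 falls to a single bond. In the product the unpaired electron sits on C7. The step is an addition of a carbon radical at the methylene carbon of an alkene that bears a carbonyl group.

What could be foreseen from this alone? The forecaster reasoned that attack at C8 should give a radical at C7 stabilised by the amide carbonyl and the bromine. It concluded that the transition state should come early and that the forming bond should remain long. The forecaster pictured the isopropyl radical as nucleophilic and the alkene as electron-poor, and it expected charge transfer to lower the barrier. The forecaster argued that stiffening soft modes should add to the free energy on top of the electronic barrier.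

Each of these claims needs a number behind it. How long is the new bond in the saddle point? The optimised structures show C8-C1 of length 2.40 Å in the transition state and C8-C1 at 1.55 Å at the path's product end. The blind forecast of 2.32 Å for C8-C1 in the transition structure proved 0.08 Å too short. And what of the double bond? The calculation finds a C8-C7 length of 1.32 Å at the path's reactant end, C8-C7 at 1.34 Å at the saddle point and C8-C7 at 1.48 Å at the path's product end.

How high is the climb? On the energies, the zero is the two partners' complex, with gas-phase free energy (Grimme's treatment of low modes, 298 K, 1 atm). The energies and geometries were obtained with OrbMol v2, a neural network potential. The calculation arrives at a barrier of 3.4 kcal/mol. The blind forecast of 7.0 kcal/mol for the barrier came out 3.6 kcal/mol too high. And where does the step finish? Next comes a -25.3 kcal/mol reaction energy, between the minima at either end. The start is one located arrangement of the partners, in one conformer, which need not be the lowest. The potential approximates ωB97M-V/def2-TZVPD.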